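Let us start at the board with the molecule as drawn: `CN(C)C(=O)[CH2:5][C:2](C)([CH3:9])[Se@:1](C)=[O:6]`. Selenium, Se1, carries a methyl group, the oxygen O6 and the carbon C2. C2 bears two methyl groups and the methylene carbon C5. C5 in turn is bonded to the carbonyl carbon of a dimethylamide group. So the carbons next to C2 offer two kinds of hydrogen: those of the methylene carbon C5 and those of the two methyl groups.

We draw one way out: `CN(C)C(=O)[CH2:5][C:2](C)(C)[Se@:1](C)=[O:6]>>CN(C)C(=O)[CH:5]=[C:2](C)C.C[Se:1][OH:6]`. Here O6 takes H5 from C5. H5-O6 forms, H5-C5 breaks and C2-Se1 breaks, Se1-O6 drops to a single bond, and C5-C2 rises to a double bond. The organic product is `CC(C)=CC(=O)N(C)C`, with `C[Se]O` as its partner.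

Beside it we draw the other way: `CN(C)C(=O)C[C:2](C)([CH3:9])[Se@:1](C)=[O:6]>>CN(C)C(=O)C[C:2](C)=[CH2:9].C[Se:1][OH:6]`. Here O6 takes H9 from C9, one of the methyl carbons. H9-O6 forms, H9-C9 breaks and C2-Se1 breaks, Se1-O6 drops to a single bond, and C9-C2 rises to a double bond. The organic product is `C=C(C)CC(=O)N(C)C`, and the selenium fragment is again `C[Se]O`. Both ways make and break the same kinds of bonds, and they part at the carbon that gives up its hydrogen.

The forecaster reasoned from these drawings alone. It reasoned that H5 would be considerably more acidic than a methyl hydrogen because it stands next to the carbonyl group. It thought that O6 would act as an internal base, and that transfer of the more acidic hydrogen would be easier. It also thought that the forming double bond on the C5 side would be conjugated and more substituted, and that the transition state would inherit part of that stabilisation. The forecaster argued that electronic effects should dominate this comparison. The forecaster expected that the methylene hydrogen path would have the lower barrier. It judged that the s-cis geometry and the surroundings of C2 would offset part of these advantages, and that the gap would be moderate.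

Now the barriers themselves. Unless something else is named, barriers are counted from the reactant at its lowest located minimum and given in electronic energy, in the gas phase, at ωB97M-V/def2-TZVP//B3LYP-D3(BJ)/def2-SVP. The blind forecast that the methylene hydrogen path would have the lower barrier holds: the barrier in electronic energy above the reactant at its lowest located minimum at ωB97M-V/def2-TZVP//B3LYP-D3(BJ)/def2-SVP in the gas phase on the methylene hydrogen path, 18.9 kcal/mol, is lower than that on the methyl hydrogen path, 25.4 kcal/mol. On the size of the gap, the blind forecast of 2.5 kcal/mol for the gap by which the methylene hydrogen path would lie below the other, both barriers taken in electronic energy above the reactant at its lowest located minimum at ωB97M-V/def2-TZVP//B3LYP-D3(BJ)/def2-SVP in the gas phase, came out 4.0 kcal/mol too small.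

In the calculation, the barrier in electronic energy above the reactant at its lowest located minimum at ωB97M-V/def2-TZVP//B3LYP-D3(BJ)/def2-SVP in the gas phase of the methyl hydrogen path lies 6.5 kcal/mol above that of the methylene hydrogen path, and the methylene hydrogen path is favoured over the methyl hydrogen path, of the paths computed. What of the products? The reaction energy in electronic energy between the separate, relaxed molecules of the two sides at ωB97M-V/def2-TZVP//B3LYP-D3(BJ)/def2-SVP in the gas phase on the methyl hydrogen path, 4.2 kcal/mol, is higher than that on the methylene hydrogen path, 1.9 kcal/mol. For the method behind the geometries, the barrier in electronic energy above the reactant at its lowest located minimum at B3LYP-D3(BJ)/def2-SVP in the gas phase on the methyl hydrogen path, 16.9 kcal/mol, is higher than that on the methylene hydrogen path, 11.2 kcal/mol.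

Next come the transition states, where we ask what sets the two apart. By bond order is meant the Wiberg bond order in the IAO basis, by charge the IAO charge, at B3LYP-D3(BJ)/def2-SVP. The transition state is central in both paths. The one on the C5 side has its amide carbonyl group s-cis to the forming C5-C2 double bond. It has lengths of 1.27 Å for H5-O6 and 1.35 Å for H5-C5 and 2.35 Å for C2-Se1 at the transition state of the methylene hydrogen path. How do the drawn bonds stand against each other there? At the transition state of the methylene hydrogen path, H5-C5 and H5-O6 are about equally far along, and at the transition state of the methylene hydrogen path, C2-Se1 is less advanced than H5-C5.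

Across the fork we find lengths of 1.28 Å for H9-O6 and 1.34 Å for H9-C9 and 2.55 Å for C2-Se1 at the transition state of the methyl hydrogen path. The bond to selenium is common to both paths, and we can hold the two values up directly: C2-Se1 at the transition state of the methyl hydrogen path, 2.55 Å, is longer than that bond at the transition state of the methylene hydrogen path, 2.35 Å.

Now the charges. The two paths are about the same in the charge on C2 and the charge on O6, all at the transition state. At the carbons that give up their hydrogens, C5 bears -0.36 e on C5 at the transition state of the methylene hydrogen path, and C9 bears -0.44 e on C9 at the transition state of the methyl hydrogen path.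

That leaves selenium. The charge on Se1 at the transition state of the methyl hydrogen path, 0.68 e, is more negative than that at the transition state of the methylene hydrogen path, 0.77 e. Does the charge on Se1 go along with the barrier in this pair?

In this pair the lower barrier in electronic energy above the reactant at its lowest located minimum at ωB97M-V/def2-TZVP//B3LYP-D3(BJ)/def2-SVP in the gas phase goes with the more positive charge on Se1 at the transition state.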